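The nitrile ylide `C[C:2]#[N+:6][CH2-:9]` presents a row of three atoms: C2 bears a methyl group and is joined by a triple bond to N6, which carries the formal positive charge, and N6 is bonded to the methylene carbon C9, which carries the formal negative charge and has only its two hydrogens as substituents. The partner `C[C:3](C)=[CH:5][N+](=O)[O-]` presents two atoms joined by a double bond: C3 bears two methyl groups and no hydrogen, while C5 bears one hydrogen and the nitro group. Each end of the three-atom unit must bond to one end of the two-atom unit, so a five-membered ring closes, with C2, N6, C9, C3 and C5 as its ring atoms. The ends can be paired in two ways. In the nitro-bearing carbon at substituted carbon path, drawn as `C[C:2]#[N+:6][CH2-:9].C[C:3](C)=[CH:5][N+](=O)[O-]>>C[C:2]1=[N:6][CH2:9][C:3](C)(C)[C@H:5]1[N+](=O)[O-]`, C2-C5 forms and C9-C3 forms. Its product `C[C:2]1=[N:6][CH2:9][C:3](C)(C)[C@H:5]1[N+](=O)[O-]` has the nitro-bearing C5 next to the methyl-bearing C2, with the dimethyl carbon C3 between C5 and the ring methylene C9. In the nitro-bearing carbon at unsubstituted carbon path, drawn as `C[C:2]#[N+:6][CH2-:9].C[C:3](C)=[CH:5][N+](=O)[O-]>>C[C:2]1=[N:6][CH2:9][C@@H:5]([N+](=O)[O-])[C:3]1(C)C`, C2-C3 forms and C9-C5 forms. Its product `C[C:2]1=[N:6][CH2:9][C@@H:5]([N+](=O)[O-])[C:3]1(C)C` has the dimethyl carbon C3 next to C2 and the nitro-bearing C5 next to the ring methylene C9. On both paths C3-C5 drops to a single bond, and the drawn carbon-nitrogen triple bond appears in the ring as a double bond between C2 and N6.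

Which pairing should have the lower barrier? The forecaster reasoned, probably mistakenly, that C9 would be the nucleophilic end of the ylide and that C2 would be its electrophilic end; in a simple nitrile ylide the nucleophilic end is usually the nitrile carbon, here C2. It reasoned that the nitro group would pull density out of the double bond and that C3 would be the electrophilic site. Negative charge was expected to collect on C5 during such an attack. The forecaster argued that the donor end should bond to the acceptor end and, from its premise about the ylide, that this pairing would join C9 to C3 and C2 to C5. On the same premise, the forecaster judged that the other pairing would be electronically inverted. It reasoned that the two methyl groups on C3 should meet the bare methylene C9 on the substituted-carbon path. The forecaster thought that the unsubstituted-carbon path would push the methyl-bearing C2 against the dimethyl-bearing C3. The forecaster expected that the substituted-carbon path would have the lower barrier, and that the gap would be clear.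

Unless something else is named, an energy here is an electronic energy at ωB97M-V/def2-TZVP on geometries from B3LYP-D3(BJ)/def2-SVP in the gas phase and a barrier is counted from the separated molecules. The blind forecast that the nitro-bearing carbon at substituted carbon path would have the lower barrier does not hold: the barrier in electronic energy above the separated molecules at ωB97M-V/def2-TZVP//B3LYP-D3(BJ)/def2-SVP in the gas phase on the nitro-bearing carbon at substituted carbon path, 2.3 kcal/mol, is higher than that on the nitro-bearing carbon at unsubstituted carbon path, 0.9 kcal/mol. On the size of the gap, the blind forecast of 5.0 kcal/mol for the gap by which the nitro-bearing carbon at substituted carbon path would lie below the other, both barriers taken in electronic energy above the separated molecules at ωB97M-V/def2-TZVP//B3LYP-D3(BJ)/def2-SVP in the gas phase, came out 6.4 kcal/mol too large.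

The saddle points come next. Bond orders are Wiberg bond orders in the IAO basis, at B3LYP-D3(BJ)/def2-SVP. On the path with C5 beside the methyl-bearing C2, C2-C5 stands at 13% of its change in bond order at the transition state of the nitro-bearing carbon at substituted carbon path, and C9-C3 stands at 26% of its change in bond order. On the path with C3 beside that carbon, C2-C3 stands at 28% of its change in bond order at the transition state of the nitro-bearing carbon at unsubstituted carbon path, and C9-C5 stands at 13% of its change in bond order. C2-C3 is further along than C9-C5 at the transition state of the nitro-bearing carbon at unsubstituted carbon path.

Both paths have now been followed from the same two molecules to a saddle point. Between them, the barrier in electronic energy above the separated molecules at ωB97M-V/def2-TZVP//B3LYP-D3(BJ)/def2-SVP in the gas phase of the nitro-bearing carbon at substituted carbon path lies 1.4 kcal/mol above that of the nitro-bearing carbon at unsubstituted carbon path. The nitro-bearing carbon at unsubstituted carbon path is favoured over the nitro-bearing carbon at substituted carbon path, of the paths computed.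

What of the two saddle points as a pair? The transition state is early in both paths, and the two paths are about the same in the mean share of their change in bond order that the two forming bonds have made and the synchronicity, all at the transition state.

The two drawn products are ring isomers that differ in the place of the nitro-bearing carbon, and the reaction energy in electronic energy between the separate, relaxed molecules of the two sides at ωB97M-V/def2-TZVP//B3LYP-D3(BJ)/def2-SVP in the gas phase on the nitro-bearing carbon at unsubstituted carbon path, -78.2 kcal/mol, and that on the nitro-bearing carbon at substituted carbon path, -77.4 kcal/mol, are about the same. Another pair of barriers remains: the barrier in electronic energy above the separated molecules at B3LYP-D3(BJ)/def2-SVP in the gas phase on the nitro-bearing carbon at unsubstituted carbon path, -2.3 kcal/mol, and that on the nitro-bearing carbon at substituted carbon path, -1.6 kcal/mol, are about the same.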